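`C[SiH:3](C)[O:7]/[C:9](C(F)(F)F)=[CH:2]\[C:8](c1ccoc1)=[O:1]`

Start with what you can read off the drawing. Si3 carries two methyl groups and a hydrogen, and it sits on O7. O7 stands on C9, which also bears the trifluoromethyl group. C9 is double-bonded to C2, and C2 carries a hydrogen and joins C8. C8 bears the carbonyl oxygen O1 and a furan ring. Here is the reaction as drawn: `C[SiH:3](C)[O:7]/[C:9](C(F)(F)F)=[CH:2]\[C:8](c1ccoc1)=[O:1]>>C[SiH:3](C)[O:1]/[C:8](c1ccoc1)=[CH:2]\[C:9](C(F)(F)F)=[O:7]`.

What has to change? O1-Si3 forms and O7-Si3 breaks. Along the chain, C8-C2 rises to a double bond, C2-C9 drops to a single bond, C9-O7 rises to a double bond and O1-C8 drops to a single bond. The step drawn here, read from left to right, is a 1,5-shift of a silyl group between the two oxygens of a silyl enol ether of a 1,3-dicarbonyl compound.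

The saddle point and the minima on both sides were optimised at B3LYP-D3(BJ)/def2-SVP. Every other level you meet today is a single point on those geometries. So what do you want to know? How high is the barrier at the geometry's own level? What does it come to at the other levels? And how far do those values lie from the first?

What follows is electronic energy at B3LYP-D3(BJ)/def2-SVP in the gas phase wherever nothing else is named, with each barrier counted from the reactant at its lowest located minimum. How high, then? The calculation gives a barrier in electronic energy above the reactant at its lowest located minimum at B3LYP-D3(BJ)/def2-SVP in the gas phase that comes to 8.4 kcal/mol. What about the same functional with another basis set? That single point returns a barrier in electronic energy above the reactant at its lowest located minimum at B3LYP-D3(BJ)/def2-TZVP//B3LYP-D3(BJ)/def2-SVP in the gas phase that comes to 9.1 kcal/mol. And with another functional and another basis set? Here you get a barrier in electronic energy above the reactant at its lowest located minimum at M06-2X/6-31G(d)//B3LYP-D3(BJ)/def2-SVP in the gas phase that comes to 9.5 kcal/mol.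

Now look at the two ends of the step. The silyl group sits on O7 on one side and on O1 on the other. How do the two sides compare in energy? The geometry's own level yields a 0.1 kcal/mol reaction energy in electronic energy between the separate, relaxed molecules of the two sides at B3LYP-D3(BJ)/def2-SVP in the gas phase. The next single point has a -0.5 kcal/mol reaction energy in electronic energy between the separate, relaxed molecules of the two sides at B3LYP-D3(BJ)/def2-TZVP//B3LYP-D3(BJ)/def2-SVP in the gas phase. Then you read a 1.2 kcal/mol reaction energy in electronic energy between the separate, relaxed molecules of the two sides at M06-2X/6-31G(d)//B3LYP-D3(BJ)/def2-SVP in the gas phase.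

How far does each barrier lie from the first one? Take the levels in the same order. Set against B3LYP-D3(BJ)/def2-SVP, B3LYP-D3(BJ)/def2-TZVP//B3LYP-D3(BJ)/def2-SVP moves the barrier, counted from the reactant at its lowest located minimum, by 0.7 kcal/mol, which counts as about the same, both in electronic energy in the gas phase. Set against B3LYP-D3(BJ)/def2-SVP, M06-2X/6-31G(d)//B3LYP-D3(BJ)/def2-SVP raises the barrier, counted from the reactant at its lowest located minimum, by 1.1 kcal/mol, both in electronic energy in the gas phase.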